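Start with what sits around the reacting atoms. In `C/[N+:9]([O-:1])=[CH:8]/c1ccc(Cl)cc1` the carbon C8 carries one hydrogen and the para-chlorophenyl ring, and it is drawn with a double bond to N9. N9 holds a methyl group and the formal positive charge, and its neighbour O1 holds the formal negative charge. The three atoms C8, N9 and O1 make up one reacting unit. The partner, `C1[CH:2]=[CH:5]1`, is a ring of three carbons: C2 and C5 share the double bond, each with one hydrogen, and a single methylene group bridges them.

The product `C[N:9]1[O:1][C@H:5]2C[C@H:2]2[C@H:8]1c1ccc(Cl)cc1` tells which connections are made. C8-C2 forms and O1-C5 forms, two new bonds in the same step. C8-N9 drops to a single bond, and C2-C5 drops to a single bond as well. The small carbon ring stays closed and ends up fused to the new ring that contains nitrogen and oxygen. At the saddle point the reacting atoms form a ring of five atoms, and the approach that was located is the exo one.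

How high is the climb to that saddle point, and how does the number depend on the level that is asked? A word on conventions comes before any figure: energies are given in electronic energy at B3LYP-D3(BJ)/def2-SVP in the gas phase, unless something else is named, and a barrier is counted from the separated molecules. The saddle point and the minima on both sides were optimised at that level, and every other level is a single point on those structures.

For the geometry's own level the calculation finds a barrier of 4.3 kcal/mol in electronic energy above the separated molecules at B3LYP-D3(BJ)/def2-SVP in the gas phase. The energy change of the whole step appears as a -49.7 kcal/mol reaction energy in electronic energy between the separate, relaxed molecules of the two sides at B3LYP-D3(BJ)/def2-SVP in the gas phase.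

What does another functional with the same basis set say? With it comes a barrier of 3.5 kcal/mol in electronic energy above the separated molecules at PBE0-D3(BJ)/def2-SVP//B3LYP-D3(BJ)/def2-SVP in the gas phase. Set against the starting level, going from B3LYP-D3(BJ)/def2-SVP to PBE0-D3(BJ)/def2-SVP//B3LYP-D3(BJ)/def2-SVP, in electronic energy in the gas phase, moves the barrier, counted from the separated molecules, by 0.8 kcal/mol, which counts as about the same. The product side is then described by a -57.6 kcal/mol reaction energy in electronic energy between the separate, relaxed molecules of the two sides at PBE0-D3(BJ)/def2-SVP//B3LYP-D3(BJ)/def2-SVP in the gas phase.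

Next is the original functional with the other basis set. Here the computed value is a barrier of 8.7 kcal/mol in electronic energy above the separated molecules at B3LYP-D3(BJ)/def2-TZVP//B3LYP-D3(BJ)/def2-SVP in the gas phase. In terms of the shift, going from B3LYP-D3(BJ)/def2-SVP to B3LYP-D3(BJ)/def2-TZVP//B3LYP-D3(BJ)/def2-SVP, in electronic energy in the gas phase, raises the barrier, counted from the separated molecules, by 4.4 kcal/mol. Alongside it stands a -43.4 kcal/mol reaction energy in electronic energy between the separate, relaxed molecules of the two sides at B3LYP-D3(BJ)/def2-TZVP//B3LYP-D3(BJ)/def2-SVP in the gas phase.

Two further levels remain. One of them yields a barrier of 10.3 kcal/mol in electronic energy above the separated molecules at M06-2X/def2-TZVP//B3LYP-D3(BJ)/def2-SVP in the gas phase, paired with a -52.2 kcal/mol reaction energy in electronic energy between the separate, relaxed molecules of the two sides at M06-2X/def2-TZVP//B3LYP-D3(BJ)/def2-SVP in the gas phase. For the difference, going from B3LYP-D3(BJ)/def2-SVP to M06-2X/def2-TZVP//B3LYP-D3(BJ)/def2-SVP, in electronic energy in the gas phase, raises the barrier, counted from the separated molecules, by 6.0 kcal/mol. The other one returns a barrier of 11.1 kcal/mol in electronic energy above the separated molecules at ωB97X-D/def2-TZVP//B3LYP-D3(BJ)/def2-SVP in the gas phase, paired with a -51.9 kcal/mol reaction energy in electronic energy between the separate, relaxed molecules of the two sides at ωB97X-D/def2-TZVP//B3LYP-D3(BJ)/def2-SVP in the gas phase. As for its shift, going from B3LYP-D3(BJ)/def2-SVP to ωB97X-D/def2-TZVP//B3LYP-D3(BJ)/def2-SVP, in electronic energy in the gas phase, raises the barrier, counted from the separated molecules, by 6.8 kcal/mol.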